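`C/[N+:6]([CH2-:5])=[CH:8]\[C:4](C)=O.C/[CH:3]=[CH:1]/OC(F)(F)F`

Both reactions start from the same alkene, `C/[CH:3]=[CH:1]/OC(F)(F)F`, with a methyl group on C3 and a trifluoromethoxy group on C1. Both dipoles share one frame as well: a methylene end C5, the nitrogen N6 with its methyl group, and C8 at the other end. As drawn, each puts a positive charge on N6 and a negative charge on C5. In each reaction two bonds form, C8-C3 and C5-C1, a five-membered ring closes, and C3-C1, the double bond of the alkene, drops to a single bond, as does N6-C8 in the dipole.

What, then, is changed? One group, and it sits on C8. The acetyl member is drawn as `C/[N+:6]([CH2-:5])=[CH:8]\[C:4](C)=O.C/[CH:3]=[CH:1]/OC(F)(F)F>>C[N:6]1[CH2:5][C@@H:1](OC(F)(F)F)[C@H:3](C)[C@H:8]1[C:4](C)=O`, the vinyl member as `C=C/[CH:8]=[N+:6](\C)[CH2-:5].C/[CH:3]=[CH:1]/OC(F)(F)F>>C=C[C@H:8]1[N:6](C)[CH2:5][C@@H:1](OC(F)(F)F)[C@@H:3]1C`. Each group joins C8 through a carbon atom: a carbonyl carbon in one, a vinyl carbon in the other. The new bond C8-C3 forms at that atom: the varied group stands directly on a reacting atom.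

What does this one swap do to the barrier? One frame serves the energies here: the setting, unless another is named: electronic energy, ωB97M-V/def2-TZVP//B3LYP-D3(BJ)/def2-SVP, the gas phase, with a barrier measured from the separated molecules. For the barrier itself, from the vinyl member to the acetyl member the barrier in electronic energy above the separated molecules at ωB97M-V/def2-TZVP//B3LYP-D3(BJ)/def2-SVP in the gas phase goes up by 5.7 kcal/mol, from -1.0 kcal/mol to 4.7 kcal/mol.

What do the two transition states look like? For the description of each, by bond order is meant the Wiberg bond order in the IAO basis, by charge the IAO charge, at B3LYP-D3(BJ)/def2-SVP. The acetyl member passes through an exo transition state with its carbonyl group turned s-cis to the reacting N6-C8 double bond, the vinyl member through an exo one. Endo and exo go by the alkene's methyl group here, and not by its ether group.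

How far have C8-C3 and C5-C1 come at that point? The transition state is early in both members, and the mean share of their change in bond order that the two forming bonds have made at the transition state of the vinyl member, 24%, is smaller than that at the transition state of the acetyl member, 30%.

What charge sits on the atom that holds the varied group? The charge on C8 at the transition state of the vinyl member, -0.12 e, is more positive than that at the transition state of the acetyl member, -0.18 e.

Does the change reach the other end of the dipole, where C5-C1 forms? At C5, the charge on C5 at the transition state of the vinyl member, -0.25 e, is more negative than that at the transition state of the acetyl member, -0.19 e.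

What about the alkene carbons, and the balance between the new bonds? Here the two members are about the same in the charge on C3, the charge on C1 and the synchronicity, all at the transition state.

Where does the step end? Each member closes its ring, and the reaction energy in electronic energy between the separate, relaxed molecules of the two sides at ωB97M-V/def2-TZVP//B3LYP-D3(BJ)/def2-SVP in the gas phase for the acetyl member, -62.8 kcal/mol, is higher than that for the vinyl member, -72.2 kcal/mol.

Does the gap between the members stay in place with the method used for the geometries? The same two transition states carry a second pair of barrier values: the barrier in electronic energy above the separated molecules at B3LYP-D3(BJ)/def2-SVP in the gas phase for the acetyl member, 1.1 kcal/mol, is higher than that for the vinyl member, -3.4 kcal/mol.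

Does the charge on C5 go with the barrier in this pair?

In this pair the lower barrier in electronic energy above the separated molecules at ωB97M-V/def2-TZVP//B3LYP-D3(BJ)/def2-SVP in the gas phase goes with the more negative charge on C5 at the transition state.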